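Which bonds change when this open chain closes to a ring, and how high is the barrier on the way?

Let us take it from the reactant end of the path, where the chain stands open, and read the structures slowly. The reaction as drawn is `C[N+:6]([CH-:4][C:3](OC(F)(F)F)=[CH2:8])=[CH2:7]>>C[N:6]1[CH:4]=[C:3](OC(F)(F)F)[CH2:8][CH2:7]1`. As drawn, from left to right, this step is a 1,5-electrocyclisation of a C-vinyl azomethine ylide.

Go through the left side atom by atom. N6 carries a methyl group and the positive formal charge, and it is double-bonded to the methylene end C7. N6 is also singly bonded to C4, and C4 carries the negative formal charge. C4 is joined by a single bond to C3. C3 bears the trifluoromethoxy group and is double-bonded to the second methylene end, C8. That gives a chain of five atoms in the order C7, N6, C4, C3, C8, with a methylene carbon at each end.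

Now read the right side. The two ends are joined, so N6, C4, C3, C8 and C7 make a five-membered ring, and both formal charges are gone. N6 keeps its methyl group, and C3 keeps its trifluoromethoxy group. C7-C8 forms: this is the new bond, and the one to watch along the path. C4-C3 rises to a double bond. N6-C7 drops to a single bond. C3-C8 drops to a single bond.

For the walk along the path, two conventions are needed. By bond order is meant the Wiberg bond order in the IAO basis. Barriers are counted from the minimum at the reactant end of the path; unless something else is named they are given in electronic energy, in the gas phase, at B3LYP-D3(BJ)/def2-SVP.

Keep your eye on C7 and C8. Where does the transition state lie? The transition state lies at 37% of the stretch of the path in which the bonds change. The distance to read at that saddle point is the one between the two methylene ends: at 37% of the stretch of the path in which the bonds change the electronic energy at B3LYP-D3(BJ)/def2-SVP in the gas phase is 10.8 kcal/mol above the minimum at the reactant end of the path, with C7-C8 at 2.43 Å (bond order 0.43).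

How high is the climb to it? The calculation finds a 10.8 kcal/mol barrier in electronic energy above the minimum at the reactant end of the path at B3LYP-D3(BJ)/def2-SVP in the gas phase. Beside it stands a 10.1 kcal/mol barrier in electronic energy above the minimum at the reactant end of the path at ωB97M-V/def2-TZVP//B3LYP-D3(BJ)/def2-SVP in the gas phase.

How far has the bond change come at that saddle point? Judged by how far the bond change has come at the transition state, 33% (under 40% early, over 60% late), the transition state is early; the per cent of the stretch says where it lies on the way, which is another measure. The path runs in one stage.

Then stay with C7 and C8 on the far side of the saddle point: at 95% of the stretch of the path in which the bonds change the electronic energy at B3LYP-D3(BJ)/def2-SVP in the gas phase is 19.9 kcal/mol below the minimum at the reactant end of the path, with C7-C8 at 1.72 Å (bond order 0.95).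

The point at 95% of that stretch is not the path's end: its energy stands 15.2 kcal/mol above the minimum at the product end of the path. For the whole step the calculation has a reaction energy in electronic energy between the minima at the two ends of the path at B3LYP-D3(BJ)/def2-SVP in the gas phase that comes to -35.1 kcal/mol.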